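`c1ccc([NH2+:3][BH3-:1])cc1.C/[CH:6]=[N:5]/C>>c1ccc([NH:3][BH2:1])cc1.C[CH2:6][NH:5]C`

`C1CC([NH2+:3][BH3-:1])C1.C/[CH:6]=[N:5]/C>>C1CC([NH:3][BH2:1])C1.C[CH2:6][NH:5]C`

As drawn, from left to right, either reaction is a transfer of two hydrogens from an amine borane to an imine.

The phenyl member and the cyclobutyl member share their imine, `C/[CH:6]=[N:5]/C`, in which the double bond C6-N5 joins a carbon bearing a methyl group and one hydrogen to a nitrogen bearing a further methyl group. The other reactant is an amine borane: `[BH3-:1][NH2+:3]c1ccccc1` in the phenyl member and `[BH3-:1][NH2+:3]C1CCC1` in the cyclobutyl member. In each of these, N3 carries a formal positive charge and B1 a formal negative charge; B1 holds three hydrogens, among them H1, and N3 holds two, among them H3, besides its one carbon substituent.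

In both members B1-H1 and H3-N3 break, while H1-C6 and H3-N5 form, and C6-N5 drops to a single bond. The one group that is changed stands directly on N3, an atom that loses its bond to H3: a phenyl group in the phenyl member, a cyclobutyl group in the cyclobutyl member. Neither group takes part in any bond that forms or breaks.

The imine becomes ethylmethylamine, `C[CH2:6][NH:5]C`, with the former H1 on C6 and the former H3 on N5. The amine borane becomes an aminoborane with two hydrogens left on B1 and one on N3: `BNc1ccccc1` in the phenyl member, `BNC1CCC1` in the cyclobutyl member.

Either member's barrier starts from the separated molecules; both kinds of energy rest on the geometries computed at B3LYP-D3(BJ)/def2-SVP, and the harmonic frequencies are computed there too; the barriers are told at B3LYP-D3(BJ)/def2-SVP, in the gas phase, all of them; no lower barrier is named where the two lie within 1.0 kcal/mol; for the free energies every molecule counts as an ideal gas at 1 atm and 298.15 K; the free energy, unlike the electronic energy, counts that two separate molecules give up free motion to reach one saddle point.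

In electronic energy the calculation gives 2.6 kcal/mol for the phenyl member and 6.3 kcal/mol for the cyclobutyl member, a gap of 3.7 kcal/mol with the phenyl member as the lower.

The phenyl member comes to a barrier of 14.6 kcal/mol in free energy, the cyclobutyl member to one of 16.6 kcal/mol, a gap of 2.0 kcal/mol with the phenyl member as the lower.

The change from electronic energy to free energy moves the phenyl member's barrier by +12.0 kcal/mol and the cyclobutyl member's by +10.3 kcal/mol; the gap between the two, counted as the cyclobutyl member's barrier less the phenyl member's, changes from +3.7 kcal/mol to +2.0 kcal/mol, by 1.7 kcal/mol.

Across 77 counted pairs of 79 reactions in this class, a barrier's move has a median size of 10.5 kcal/mol, a gap's move one of 0.6 kcal/mol, and eight of ten gaps move by no more than 1.1 kcal/mol; where the gap is called in electronic energy, in 45 pairs, the order holds in free energy in 33, turns in none and is too close to call in 12; this pair is among those counted.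

As for a further pair of this class, what the gap is in electronic energy serves as the estimate in free energy, and 1.1 kcal/mol is what eight of ten keep within; the barriers themselves move at least twice as far: 10.5 kcal/mol in the median against 0.6 kcal/mol; what is counted is how the change of the kind of energy carries through a pair, not the error of the harmonic treatment.

For this pair the gap's move is 1.7 kcal/mol: beyond the 1.1 kcal/mol of eight in ten; the phenyl member has the lower barrier in electronic energy and in free energy alike: the order holds.

How often such an estimate holds was counted on some computed cases of the class; for further cases it may hold less often.

The electronic barriers are better taken from ωB97M-V/def2-TZVP, which on the same geometries gives 10.2 kcal/mol for the phenyl member and 14.3 kcal/mol for the cyclobutyl member.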